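`COC(OC)[C@@H:4]1[O:5][C:7](=O)[C:2]1(C)C`

The bonds to look at are C2-C4, O5-C7, C2-C7 and C4-O5, and all four of them lie in the ring of the starting lactone: `COC(OC)[C@@H:4]1[O:5][C:7](=O)[C:2]1(C)C>>COC(OC)[CH:4]=[O:5].C[C:2](C)=[C:7]=O`. As drawn, from left to right, this step is a [2+2] cycloreversion of a beta-lactone to a ketene and a carbonyl compound.

Start with the reactant as drawn. Its ring has four atoms. From C4 it runs through O5 to C7, on to C2 and back to C4. O5 is the ring oxygen, with a single bond to C4 and a single bond to C7. C7 is the carbonyl carbon of the lactone: it stands between O5 and C2 and carries a second oxygen outside the ring, joined by a double bond. C2 is a quaternary carbon with two methyl groups and no hydrogen. C4 carries one hydrogen and a dimethoxymethyl group, a carbon with two methoxy groups on it, and C4 is the one stereocentre in the molecule.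

Two bonds break, C2-C4 and O5-C7, and with them the ring is gone: one molecule becomes two. C4-O5 rises to a double bond, and this is the new carbonyl group of the aldehyde `COC([CH:4]=[O:5])OC`, where C4 now bears its hydrogen and the dimethoxymethyl group and is a stereocentre no longer. C2-C7 rises to a double bond, and this is the new feature of the ketene `C[C:2](C)=[C:7]=O`, where C7 now has two double bonds, one to C2 and one to its oxygen. The two methyl groups and the two methoxy groups keep all their bonds as drawn.

Counted from the reactant at its lowest located minimum; in this class one molecule passes through the saddle point; all at B3LYP-D3(BJ)/def2-SVP in the gas phase, the geometries and harmonic frequencies too. Added here is the change in zero-point energy, the energy that a molecule's vibrations keep even at absolute zero. In electronic energy 57.3 kcal/mol, with zero-point energy 54.1 kcal/mol: this reaction's correction comes to -3.2 kcal/mol. Over 166 counted reactions of the class: a median of -3.0 kcal/mol, -3.5 kcal/mol to -2.6 kcal/mol for four in five. Taking 3.0 kcal/mol off the electronic barrier of each of these reactions gave the one with zero-point energy to within 0.5 kcal/mol in at least four cases in five: the margin to keep. 57.3 kcal/mol less 3.0 kcal/mol leaves 54.3 kcal/mol; computed: 54.1 kcal/mol; the gap, 0.2 kcal/mol, lies inside the margin.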